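Which bonds have to be made and broken, by atom label, in `N#Cc1cccc([C@@H:7]2[CH2:1][C:5](=O)[O:3]2)c1>>N#Cc1cccc([CH:7]=[CH2:1])c1.O=[C:5]=[O:3]`?

As drawn, from left to right, this step is a loss of carbon dioxide from a beta-lactone ([2+2] cycloreversion to an alkene).

What does the reactant hold? Its centre is the four-membered ring of a beta-lactone. Round the ring, C7 is joined to C1, C1 to C5, C5 to O3, and O3 back to C7. C5 is the carbonyl carbon of the lactone and carries a double bond to an unlabelled oxygen. O3 is the ring oxygen of the ester linkage.

Which bonds change? Two ring bonds break: C1-C5 and C7-O3. They lie on opposite sides of the ring and share no atom. The other two ring bonds stay and change their order: C1-C7 rises to a double bond, and O3-C5 rises to a double bond. No bond forms between atoms that are unbonded in the reactant.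

What sits on the reacting atoms? C7 bears one hydrogen and an aryl ring, a benzene ring with a cyano group meta to the point of attachment. C7 is also the one stereocentre of the reactant. C1 is a methylene carbon with two hydrogens. C5 and O3 carry no hydrogen. The cyano group stands apart from the four bonds that change.

What is new in the products? One molecule has given two, and the four-membered ring is gone. The aryl ring now carries a vinyl group with the new double bond C1-C7, and the stereocentre is gone with it. The second product is carbon dioxide, with C5 double-bonded to O3 and to the unlabelled oxygen.

B3LYP-D3(BJ)/def2-SVP, gas phase, for energies, geometries and harmonic frequencies alike; in this class one molecule passes through the saddle point, and both barriers count from the reactant at its lowest located minimum.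

Zero-point energy is what a molecule's vibrations keep at absolute zero; a barrier takes in its change from starting point to saddle point.

34.2 kcal/mol in electronic energy, 31.7 kcal/mol with zero-point energy: a correction of -2.5 kcal/mol.

Four in five of 170 counted reactions of the class show a correction from -2.8 kcal/mol to -2.0 kcal/mol, median -2.4 kcal/mol.

A margin of 0.4 kcal/mol around the electronic barrier less 2.4 kcal/mol took in at least four in five of these reactions: keep it for a further reaction.

34.2 kcal/mol less 2.4 kcal/mol leaves 31.8 kcal/mol; computed: 31.7 kcal/mol; the gap, 0.1 kcal/mol, lies inside the margin.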